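In the reaction `COC(C[S:8][O:7][CH2:5][C:4]#[CH:6])OC>>COC(C[S@:8]([CH:6]=[C:4]=[CH2:5])=[O:7])OC`, the sulfur S8 of the reactant carries two groups as drawn: the oxygen O7 and a methylene carbon, and that methylene is joined to a carbon bearing two methoxy groups and one hydrogen, a dimethyl acetal. O7 links S8 to the propargylic chain. C5 is a methylene group with two hydrogens, C4 carries no hydrogen and is joined to C5 on one side and by a triple bond to C6 on the other, and C6 is the terminal alkyne carbon with one hydrogen. The step drawn here, read from left to right, is a [2,3]-sigmatropic rearrangement of a propargylic sulfenate to an allenyl sulfoxide. The reacting atoms are S8, O7, C5, C4 and C6. The acetal carbon and its methoxy groups lie outside this set, attached to S8 through the methylene. In the reactant, S8 and C6 stand at the two ends of the chain S8-O7-C5-C4-C6. One bond forms and one breaks: C6-S8 forms, joining the terminal carbon to sulfur, and C5-O7 breaks, parting the propargylic methylene from oxygen. Three other bonds change order as drawn. C4-C5, a single bond in the reactant, rises to a double bond, and O7-S8 rises to a double bond as well. C6-C4, a triple bond in the reactant, is a double bond in the product. At the saddle point the reacting atoms form a ring of five atoms. New in the product is an allene, C6, C4 and C5, bound to sulfur through C6, which keeps its one hydrogen. S8 now bears the doubly bonded O7, C6 and the acetal-bearing methylene, and it is drawn with a defined configuration. Geometries from B3LYP-D3(BJ)/def2-SVP; on them electronic energies in the gas phase, barriers from the reactant at its lowest located minimum. Between B3LYP-D3(BJ)/def2-SVP and ωB97M-V/def2-TZVP this step's barrier moves by +1.2 kcal/mol: from 22.1 kcal/mol to 23.3 kcal/mol. That move has a median of +1.4 kcal/mol in its class (65 steps computed alike) and runs from 0.0 kcal/mol to +2.8 kcal/mol in eight of ten: this step lies inside that span. What to allow for on a next step of this class computed alike: 1.4 kcal/mol around the barrier at B3LYP-D3(BJ)/def2-SVP with the class's median added, as in eight of ten or more of these steps. This step's own sum, 23.5 kcal/mol, misses its barrier at ωB97M-V/def2-TZVP by 0.2 kcal/mol: within the allowance; with nothing added the two barriers lie 1.2 kcal/mol apart; this step is one of the 65 steps counted.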